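Start with what hangs on the ring. The starting material, `C[c:6]1[n:8][n:9][n:2](-c2cccc(C3CCC3)c2)[n:4]1`, is a five-membered ring of one carbon and four nitrogens. The carbon, C6, carries a methyl group. N2 carries an aryl ring, and that aryl ring has a cyclobutyl group at its meta position. N4 stands between C6 and N2 and bears no group. N8 is bonded to C6 and N9 to N2, and neither of them carries a group.

The step as drawn is `C[c:6]1[n:8][n:9][n:2](-c2cccc(C3CCC3)c2)[n:4]1>>C[C:6]#[N+:4][N-:2]c1cccc(C2CCC2)c1.[N:8]#[N:9]`. The step drawn here, read from left to right, is a loss of dinitrogen from a 2,5-disubstituted tetrazole to a nitrile imine.

Reading across the arrow, C6-N8 and N2-N9 break. N8 and N9 leave as `N#N`. C6, N4 and N2 stay joined in a chain with the methyl group at one end and the aryl ring at the other, `C[C:6]#[N+:4][N-:2]c1cccc(C2CCC2)c1`. The drawing gives that chain a positive charge on N4, a negative charge on N2 and a triple bond between C6 and N4.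

What does all that cost? The forecaster reasoned that opening the aromatic ring would cost energy and that the new dipole would be poorly bonded. It reasoned that the strong triple bond of dinitrogen would offset part of that cost. The forecaster thought the methyl group on C6 and the aryl group on N2 would each ease the barrier a little. It judged the cyclobutyl group too remote to matter. The forecaster expected the fragmentation to be uphill in electronic energy, with an unstable dipole on the product side.

How high is the climb from the tetrazole? Barriers are counted from the minimum at the reactant end of the path; unless something else is named they are given in electronic energy, in the gas phase, at ωB97M-V/def2-TZVP//B3LYP-D3(BJ)/def2-SVP. On that footing the calculation gives a barrier of 47.3 kcal/mol in electronic energy above the minimum at the reactant end of the path at ωB97M-V/def2-TZVP//B3LYP-D3(BJ)/def2-SVP in the gas phase. The blind forecast of 38.0 kcal/mol for the barrier in electronic energy above the minimum at the reactant end of the path at ωB97M-V/def2-TZVP//B3LYP-D3(BJ)/def2-SVP in the gas phase lies 9.3 kcal/mol under the calculated value.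

The same geometries can be scored with other methods. Side by side, the barrier in electronic energy above the minimum at the reactant end of the path in the gas phase, always with the saddle point and the minima on both sides as optimised at B3LYP-D3(BJ)/def2-SVP, comes to 39.7 kcal/mol at B3LYP-D3(BJ)/def2-SVP, 45.5 kcal/mol at M06-2X/6-311+G(d,p), 48.3 kcal/mol at M06-2X/6-31G(d), 48.1 kcal/mol at PBE0-D3(BJ)/def2-SVP and 47.3 kcal/mol at ωB97M-V/def2-TZVP. Each of these can also be set beside the figure from the method that built the geometries. Taking the first pair, going from B3LYP-D3(BJ)/def2-SVP to M06-2X/6-311+G(d,p)//B3LYP-D3(BJ)/def2-SVP, in electronic energy in the gas phase, raises the barrier, counted from the minimum at the reactant end of the path, by 5.8 kcal/mol. With the smaller basis of the same functional, going from B3LYP-D3(BJ)/def2-SVP to M06-2X/6-31G(d)//B3LYP-D3(BJ)/def2-SVP, in electronic energy in the gas phase, raises the barrier, counted from the minimum at the reactant end of the path, by 8.6 kcal/mol. For the remaining method, going from B3LYP-D3(BJ)/def2-SVP to PBE0-D3(BJ)/def2-SVP//B3LYP-D3(BJ)/def2-SVP, in electronic energy in the gas phase, raises the barrier, counted from the minimum at the reactant end of the path, by 8.4 kcal/mol.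

The medium comes last, with two continuum models for each of two solvents. Going from the gas phase to a conductor-like polarizable continuum model of toluene at B3LYP-D3(BJ)/def2-SVP, in electronic energy, moves the barrier, counted from the minimum at the reactant end of the path, by 0.6 kcal/mol, which counts as about the same. Changing the model, going from the gas phase to the SMD (solvation model based on density) continuum model of toluene at B3LYP-D3(BJ)/def2-SVP, in electronic energy, raises the barrier, counted from the minimum at the reactant end of the path, by 1.3 kcal/mol. The second solvent goes through the same pair of models. Going from the gas phase to a conductor-like polarizable continuum model of acetonitrile at B3LYP-D3(BJ)/def2-SVP, in electronic energy, moves the barrier, counted from the minimum at the reactant end of the path, by 0.9 kcal/mol, which counts as about the same. With the other model, going from the gas phase to the SMD (solvation model based on density) continuum model of acetonitrile at B3LYP-D3(BJ)/def2-SVP, in electronic energy, raises the barrier, counted from the minimum at the reactant end of the path, by 1.6 kcal/mol.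

That leaves the far end of the path, where the nitrile imine and dinitrogen stand apart. The geometry's own method gives a reaction energy in electronic energy between the minima at the two ends of the path at B3LYP-D3(BJ)/def2-SVP in the gas phase that comes to 19.1 kcal/mol. The calculation also arrives at a reaction energy in electronic energy between the minima at the two ends of the path at ωB97M-V/def2-TZVP//B3LYP-D3(BJ)/def2-SVP in the gas phase that comes to 20.9 kcal/mol. The blind forecast of 16.0 kcal/mol for the reaction energy in electronic energy between the minima at the two ends of the path at ωB97M-V/def2-TZVP//B3LYP-D3(BJ)/def2-SVP in the gas phase lies 4.9 kcal/mol under the calculated value.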